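The ring of five reacting atoms at the saddle point belongs to this reaction: `CC(=O)[C:6]#[N+:2][O-:8].CO/[CH:3]=[CH:1]/[N+](=O)[O-]>>CO[C@H:3]1[O:8][N:2]=[C:6](C(C)=O)[C@@H:1]1[N+](=O)[O-]`. Going round it, one meets C6, N2, O8, C3 and C1. The first three come from the nitrile oxide `CC(=O)[C:6]#[N+:2][O-:8]`, the other two from the alkene `CO/[CH:3]=[CH:1]/[N+](=O)[O-]`. In the nitrile oxide, C6 carries the acetyl group and is triple-bonded to N2, and N2 is joined to O8; as drawn, N2 bears the formal plus and O8 the formal minus. In the alkene, C3 carries the methoxy group, C1 carries the nitro group, and a double bond joins the two. Each partner therefore offers two ends: C6 and O8 on one side, C1 and C3 on the other. Which end meets which? The product `CO[C@H:3]1[O:8][N:2]=[C:6](C(C)=O)[C@@H:1]1[N+](=O)[O-]` answers that as drawn: C6 is bonded to C1, the carbon with the nitro group, and O8 is bonded to C3, the carbon with the methoxy group. C6-C1 is a new bond, and O8-C3 is a new bond. C6-N2 drops to a double bond, and C1-C3 drops to a single bond. The product is a five-membered ring of three carbons, one nitrogen and one oxygen, with the nitrogen and the oxygen adjacent. All three substituents stay on the carbons that carried them: acetyl on C6, methoxy on C3, nitro on C1. C1 and C3 each keep one hydrogen and are stereocentres as drawn. How high is the barrier to this ring closure?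

Energies are electronic, at B3LYP-D3(BJ)/def2-SVP; the barrier is counted from the complex of the two partners; each number in a solvent rests on single points at the gas-phase geometries and is set against the gas phase; 0.5 kcal/mol or less counts as about the same. The calculation gives this step a barrier of 16.2 kcal/mol in the gas phase. The conductor-like model lowers the barrier by 1.7 kcal/mol in acetonitrile and lowers it by 0.8 kcal/mol in toluene. C6 and C1 are the two atoms of the new carbon-carbon bond. SMD lowers the barrier by 1.6 kcal/mol in acetonitrile and lowers it by 0.1 kcal/mol in toluene: the second counts as about the same as in the gas phase. For toluene SMD leaves the barrier 0.7 kcal/mol above the conductor-like model's, the larger of the two gaps between the models. O8 and C3 are the two atoms of the new carbon-oxygen bond. By charge is meant the IAO charge. The labelled atoms are C6, N2 and O8, drawn in the nitrile oxide, and C1 and C3, drawn in the alkene, and at them C6-C1 and O8-C3 form, C6-N2 drops to a double bond and C1-C3 drops to a single bond. At the transition state the labelled atoms bear 0.19 e less charge, signs aside, than at the reactant end of the path. Of every 100 steps computed alike whose labelled atoms bear over 0.10 e less charge, signs aside, at the transition state, acetonitrile in the conductor-like model lowers the barrier in 31, leaves it about the same in 36 and raises it in 33: this step is one of the 31 with the lower barrier; in SMD acetonitrile lowers this step's barrier.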